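`CO[C:1](=[CH2:8])[N-:2][N+:7]#[C:6]c1ccco1`

Let us start with what sits around the reacting atoms. C1 carries a methoxy group, is double-bonded to the methylene end C8 and is single-bonded to N2, which bears the formal negative charge. N2 is joined to N7, which bears the formal positive charge. N7 is triply bonded to C6, and C6 carries a furan ring. We write the step out: `CO[C:1](=[CH2:8])[N-:2][N+:7]#[C:6]c1ccco1>>CO[C:1]1=[N:2][N:7]=[C:6](c2ccco2)[CH2:8]1`. As drawn, from left to right, this step is a 1,5-electrocyclisation of an N-vinyl nitrile imine.

In the product, C1, N2, N7, C6 and C8 make up a five-membered ring. C6-C8 is the new bond. C1-C8 drops to a single bond, C6-N7 drops to a double bond, and N2-C1 rises to a double bond.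

How high is the barrier to this closure? And how far does that number differ from one level of theory to another?

We take the saddle point and the minima on both sides as optimised at B3LYP-D3(BJ)/def2-SVP, and every other level here is a single point on those geometries. Energies are given in electronic energy at B3LYP-D3(BJ)/def2-SVP in the gas phase and a barrier is counted from the reactant at its lowest located minimum, unless something else is named.

We begin with the shifts, and with the dispersion term. At B3LYP-D3(BJ)/def2-SVP, in electronic energy, the D3(BJ) dispersion term lowers the barrier, counted from the reactant at its lowest located minimum, by 1.6 kcal/mol. Now we change the basis set alone. From B3LYP-D3(BJ)/def2-SVP to B3LYP-D3(BJ)/def2-TZVP//B3LYP-D3(BJ)/def2-SVP the barrier, counted from the reactant at its lowest located minimum, moves by 0.9 kcal/mol: the two values count as about the same; both barriers are in electronic energy in the gas phase. The next level drops the dispersion term and carries another basis set as well. From B3LYP-D3(BJ)/def2-SVP to B3LYP/6-31G(d)//B3LYP-D3(BJ)/def2-SVP the barrier, counted from the reactant at its lowest located minimum, moves by 0.8 kcal/mol: the two values count as about the same; both barriers are in electronic energy in the gas phase. Then we take a different functional, with the basis set of the geometry's own level. From B3LYP-D3(BJ)/def2-SVP to ωB97X-D/def2-SVP//B3LYP-D3(BJ)/def2-SVP the barrier, counted from the reactant at its lowest located minimum, moves by 0.2 kcal/mol: the two values count as about the same; both barriers are in electronic energy in the gas phase. The last level pairs that functional with another basis set. From B3LYP-D3(BJ)/def2-SVP to ωB97X-D/6-311+G(d,p)//B3LYP-D3(BJ)/def2-SVP the barrier, counted from the reactant at its lowest located minimum, falls by 1.4 kcal/mol; both barriers are in electronic energy in the gas phase.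

Now the barriers themselves, in the same order of levels. The calculation gives a barrier of 14.1 kcal/mol at B3LYP-D3(BJ)/def2-SVP in the gas phase, in electronic energy, above the reactant at its lowest located minimum. Next in the order stands a barrier of 15.7 kcal/mol at B3LYP/def2-SVP//B3LYP-D3(BJ)/def2-SVP in the gas phase, in electronic energy, above the reactant at its lowest located minimum. Then we have a barrier of 13.2 kcal/mol at B3LYP-D3(BJ)/def2-TZVP//B3LYP-D3(BJ)/def2-SVP in the gas phase, in electronic energy, above the reactant at its lowest located minimum. On the board we write beneath it a barrier of 13.3 kcal/mol at B3LYP/6-31G(d)//B3LYP-D3(BJ)/def2-SVP in the gas phase, in electronic energy, above the reactant at its lowest located minimum. The next line carries a barrier of 14.3 kcal/mol at ωB97X-D/def2-SVP//B3LYP-D3(BJ)/def2-SVP in the gas phase, in electronic energy, above the reactant at its lowest located minimum. Our last line carries a barrier of 12.7 kcal/mol at ωB97X-D/6-311+G(d,p)//B3LYP-D3(BJ)/def2-SVP in the gas phase, in electronic energy, above the reactant at its lowest located minimum.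

That leaves the energy of the whole step, with C6-C8 closed, and we keep the order of levels once more. We start from a -44.6 kcal/mol reaction energy at B3LYP-D3(BJ)/def2-SVP in the gas phase, in electronic energy, between the reactant and the product, each at its lowest located minimum. Next stands a -43.1 kcal/mol reaction energy at B3LYP/def2-SVP//B3LYP-D3(BJ)/def2-SVP in the gas phase, in electronic energy, between the reactant and the product, each at its lowest located minimum. Then we write a -44.6 kcal/mol reaction energy at B3LYP-D3(BJ)/def2-TZVP//B3LYP-D3(BJ)/def2-SVP in the gas phase, in electronic energy, between the reactant and the product, each at its lowest located minimum. Beneath it comes a -47.4 kcal/mol reaction energy at B3LYP/6-31G(d)//B3LYP-D3(BJ)/def2-SVP in the gas phase, in electronic energy, between the reactant and the product, each at its lowest located minimum. The next line carries a -52.6 kcal/mol reaction energy at ωB97X-D/def2-SVP//B3LYP-D3(BJ)/def2-SVP in the gas phase, in electronic energy, between the reactant and the product, each at its lowest located minimum. Our last line carries a -53.9 kcal/mol reaction energy at ωB97X-D/6-311+G(d,p)//B3LYP-D3(BJ)/def2-SVP in the gas phase, in electronic energy, between the reactant and the product, each at its lowest located minimum.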